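For the step `C[SiH:8](C)[CH2:1][C:9](C1CCCC1)=[O:6]>>C[SiH:8](C)[O:6][C:9](C1CCCC1)=[CH2:1]`, which has to make Si8-O6 and break Si8-C1, how high is the barrier in each of two kinds of calculation, where does this step stand among its like, and what is to be allowed for on a next step of the class?

The step drawn here, read from left to right, is a 1,3-shift of a silyl group from carbon to oxygen.

The reactant is a ketone. Its carbonyl carbon C9 carries a double bond to O6, a single bond to C1 and a single bond to a cyclopentyl group. That group is a saturated ring of five carbon atoms, and its bonds are the same on both sides of the arrow. C1 is a methylene carbon: it bears two hydrogens and is bonded to C9 and to Si8. Si8 has four neighbours in the reactant: C1, two methyl groups and one hydrogen. O6 has one neighbour, C9. C1 and O6 share no bond; C9 stands between them, and Si8 is bonded to C1 alone of the two.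

Four bonds change. Si8-O6 forms, and Si8-C1 breaks. C1-C9 rises to a double bond, and C9-O6 drops to a single bond. The two methyl groups and the hydrogen stay on Si8, and the cyclopentyl group stays on C9.

The product `[CH2:1]=[C:9]([O:6][SiH:8](C)C)C1CCCC1` is the silyl ether of an enol. New in it are the Si8-O6 bond and the double bond between C1 and C9: O6 now bears C9 and Si8, and C1 is a methylene end.

Counted from the reactant at its lowest located minimum: electronic energies, gas phase, geometries from B3LYP-D3(BJ)/def2-SVP throughout. The barrier of this step: 34.4 kcal/mol at B3LYP/def2-SVP; 33.7 kcal/mol at B3LYP-D3(BJ)/def2-SVP; the move, -0.7 kcal/mol. The class's own record, 118 steps computed alike: a median move of +1.0 kcal/mol, eight of ten from -0.1 kcal/mol to +1.7 kcal/mol: this step lies under the lower end of that span. The barrier at B3LYP/def2-SVP with the class's median added came within 1.1 kcal/mol of the barrier at B3LYP-D3(BJ)/def2-SVP in eight of ten or more of these steps: allow for as much on a next step of the class. On this step itself 34.4 kcal/mol with the median added gives 35.4 kcal/mol, 1.7 kcal/mol from the 33.7 kcal/mol at B3LYP-D3(BJ)/def2-SVP: outside that allowance; with nothing added the two barriers lie 0.7 kcal/mol apart; this step is one of the 118 steps counted.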